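`COC(=O)C[C:2]#[N+:1][S-:9].FC(F)[C:3]#[CH:4]>>COC(=O)C[c:2]1[n:1][s:9][c:3](C(F)F)[cH:4]1`

`Fc1ccccc1[C:2]#[N+:1][S-:9].FC(F)[C:3]#[CH:4]>>Fc1ccccc1-[c:2]1[n:1][s:9][c:3](C(F)F)[cH:4]1`

Read from left to right, both reactions drawn here are of one class: each is a 1,3-dipolar cycloaddition of a nitrile sulfide to an alkyne.

Same in both: the alkyne partner, `[CH:4]#[C:3]C(F)F`, a terminal alkyne with a hydrogen on C4 and a difluoromethyl group on C3. Also the same is the reacting core of the other partner, a nitrile sulfide in which C2 is triple-bonded to N1 and N1 carries S9, drawn with a formal positive charge on N1 and a formal negative charge on S9. In the (methoxycarbonyl)methyl member and the 2-fluorophenyl member alike, two bonds form, C2-C4 and S9-C3, and no bond breaks as drawn. C2-N1 and C4-C3 are drawn triple in the reactants and are ring bonds in the products. Nitrogen and sulfur stay joined throughout.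

The one changed group sits directly on C2, an atom that gains a bond. In the (methoxycarbonyl)methyl member, C2 carries a methylene carbon, and that carbon carries the methyl ester. In the 2-fluorophenyl member, C2 carries a benzene ring through one ring carbon, and fluorine stands on the ring carbon next to that point of attachment.

Each product is an isothiazole, a five-membered ring of one sulfur, one nitrogen and three carbons. The ring runs C2, N1, S9, C3, C4 and back to C2, with the difluoromethyl group on C3, a hydrogen on C4 and the changed group on C2.

For either member a barrier is the height above the separated molecules; no lower barrier is named where the two lie within 1.0 kcal/mol; both kinds of energy rest on the geometries computed at B3LYP-D3(BJ)/def2-SVP, and the harmonic frequencies are computed there too; the barriers are given at B3LYP-D3(BJ)/def2-SVP, in the gas phase, all of them; the zero-point-corrected energy is the electronic energy plus the zero-point energy of the harmonic vibrations.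

In electronic energy one finds a barrier of 2.5 kcal/mol for the (methoxycarbonyl)methyl member and of 4.9 kcal/mol for the 2-fluorophenyl member; the (methoxycarbonyl)methyl member's is the lower by 2.4 kcal/mol.

The (methoxycarbonyl)methyl member comes to a barrier of 3.3 kcal/mol in the zero-point-corrected energy, the 2-fluorophenyl member to one of 5.3 kcal/mol; the gap is 2.0 kcal/mol, and the lower barrier is the (methoxycarbonyl)methyl member's.

Going from electronic energy to the zero-point-corrected energy, the barrier of the (methoxycarbonyl)methyl member moves by +0.8 kcal/mol, that of the 2-fluorophenyl member by +0.4 kcal/mol; taken as the 2-fluorophenyl member's barrier less the (methoxycarbonyl)methyl member's, the gap is +2.4 kcal/mol in electronic energy and +2.0 kcal/mol in the zero-point-corrected energy, a move of 0.4 kcal/mol.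

Among 312 counted pairs that 247 reactions of the class form, the median size of a barrier's move is 0.4 kcal/mol, that of a gap's move 0.1 kcal/mol; 0.3 kcal/mol or less is the move of eight gaps in ten; where the gap is called in electronic energy, in 99 pairs, the order holds in the zero-point-corrected energy in 96, turns in none and is too close to call in 3; the count takes in this pair too.

For a further pair of this class, carry the gap over from electronic energy to the zero-point-corrected energy unchanged and allow 0.3 kcal/mol, which covers eight cases of ten; the barriers themselves move at least twice as far: 0.4 kcal/mol in the median against 0.1 kcal/mol; the 0.3 kcal/mol comes from the spread of the gaps' moves and says nothing of the error of the harmonic treatment.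

This pair's gap moves by 0.4 kcal/mol, beyond the allowance of 0.3 kcal/mol; the pair's order holds: the (methoxycarbonyl)methyl member has the lower barrier in electronic energy and in the zero-point-corrected energy.

How often such an estimate holds was counted on some computed cases of the class; for further cases it may hold less often.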